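The forecaster could see the drawn structures and the bonds that change. It could see no number from any calculation.

The step as drawn is `[c:6]1([Cl:3])nc(N2[C@@H](c3c(cccc3Cl)Cl)SCC2=O)nc(C)c1.c1c[c:4](ccc1)[O-:8]>>c1ccc[c:4](c1)[O:8][c:6]1cc(C)nc(N2C(=O)CS[C@@H]2c2c(cccc2Cl)Cl)n1.[Cl-:3]`. What happens here is an attack by an anionic nucleophile at an aromatic carbon that carries a halogen. In the drawing, O8 carries the negative charge of the phenoxide and C6 carries Cl3. C6-O8 forms and C6-Cl3 breaks.

What would the ring do for this attack? The forecaster reasoned that the ring was strongly electron-poor. It argued that negative charge arriving on addition could spread onto both ring nitrogens. The forecaster judged the lactam-bound nitrogen substituent to be a weak donor, and the methyl group should raise the barrier only a little.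

What should the transition state look like? The forecaster reasoned that chloride was a good leaving group. It expected one event or a very shallow addition intermediate, with a single transition state much like the addition adduct. The carbon-oxygen bond should be substantially formed there, and the carbon-chlorine bond should be stretched only moderately.

How high should the barrier be? The forecaster thought phenoxide a delocalized, fairly soft and weak nucleophile. It reasoned that the anion would be well stabilized by its attraction to the substrate. Giving up part of that binding would cost energy, and so would disturbing the electrons of the ring. The forecaster concluded that one barrier and one length for each of the two bonds could be named.

Now for the calculation itself. Barriers count from the complex of both partners, in gas-phase electronic energy, if nothing else is said. OrbMol v2 (a neural network potential) yielded both geometries and energies.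

How high is the barrier? The calculation returns a barrier of 9.7 kcal/mol. The blind forecast of 13.0 kcal/mol for the barrier ended up 3.3 kcal/mol too high. A single starting conformer underlies the barrier.

And the energy of the whole step? The two sides differ by a reaction energy of -20.9 kcal/mol, from one end of the path to the other, where the products stay together as one complex.

Next come the bonds. GFN2-xTB provided the Wiberg bond orders and the charges. What does the saddle point show for them? Its structure has a C6-O8 bond order of 0.39 at the saddle and a C6-Cl3 bond order of 0.91. On the phenoxide side stands a C4-O8 bond order of 1.26.

What happens to charge between the two partners? The substrate has taken up charge at the saddle point, and the phenoxide has given up charge at the transition state.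

What remains is the geometry of the two drawn bonds. For the bond that forms, the calculation yields C6-O8 of length 1.36 Å at the product end, set beside C6-O8 measuring 1.92 Å in the transition state. The guess of 1.85 Å for C6-O8 came out 0.07 Å too short.

The bond that breaks shows C6-Cl3 measuring 1.74 Å at the start of the path, set beside C6-Cl3 measuring 1.77 Å in the transition state. The guess of 2.05 Å for C6-Cl3 came out 0.28 Å too long. The potential aims to copy ωB97M-V/def2-TZVPD. The energy of the saddle point was lowered by three tenths of a kcal/mol, to match DFT on similar steps.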